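Notes to self on carbon monoxide loss from two rings that differ in one group: the 4-acetylphenyl member `CC(=O)c1ccc([C:10]2=[C:5](Cl)[C:2](=[O:3])[C:4](=[O:6])[O:1]2)cc1` and the fluoro member `[O:6]=[C:4]1[O:1][C:10](F)=[C:5](Cl)[C:2]1=[O:3]`. Both have the same five-membered ring of O1, C4, C2, C5 and C10, with O6 on C4, O3 on C2 and chlorine on C5. The group that varies sits on C10, an aryl ring in one case and a fluorine atom in the other. C10 is bonded to O1 and double-bonded to C5. Two bonds break, O1-C4 and C4-C2, and C4 leaves with O6 as carbon monoxide. In the remaining fragment O1-C10 rises to a double bond, C5-C10 drops to a single bond and C2-C5 rises to a double bond, while in the carbon monoxide C4-O6 rises to a triple bond. The changed group therefore stands on an atom that stays in the fragment, right next to O1, one end of a breaking bond.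

From the structures one would expect anything that helps C10 take on carbonyl character to ease the step. The forecaster reasoned that the aryl ring would conjugate with the developing carbonyl and spread the shift of charge. The forecaster thought that fluorine would anchor the ring as drawn through its interaction with O1. It reasoned that fluorine would also oppose electron density building up at C10 and offer no extended conjugation. The forecaster concluded that the 4-acetylphenyl member would have the lower barrier, and it guessed a size for the gap as well.

Counting convention for these notes: what follows is electronic energy at ωB97M-V/def2-TZVP on geometries from B3LYP-D3(BJ)/def2-SVP in the gas phase wherever nothing else is named, with each barrier counted from the reactant at its lowest located minimum. On the ordering of the two barriers, the blind forecast that the 4-acetylphenyl member would have the lower barrier does not hold: the barrier in electronic energy above the reactant at its lowest located minimum at ωB97M-V/def2-TZVP//B3LYP-D3(BJ)/def2-SVP in the gas phase for the 4-acetylphenyl member, 32.6 kcal/mol, is higher than that for the fluoro member, 16.4 kcal/mol. The blind forecast of 3.0 kcal/mol for the gap by which the 4-acetylphenyl member would lie below the other, both barriers taken in electronic energy above the reactant at its lowest located minimum at ωB97M-V/def2-TZVP//B3LYP-D3(BJ)/def2-SVP in the gas phase, came out 19.2 kcal/mol too large. Going from the 4-acetylphenyl group to fluorine on C10, the barrier in electronic energy above the reactant at its lowest located minimum at ωB97M-V/def2-TZVP//B3LYP-D3(BJ)/def2-SVP in the gas phase of the fluoro member lies 16.2 kcal/mol below that of the 4-acetylphenyl member.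

Now the two saddle points, one bond at a time. By bond order is meant the Wiberg bond order in the IAO basis, by charge the IAO charge, at B3LYP-D3(BJ)/def2-SVP. O1 sits directly on C10, and the bond to ask about here is O1-C4. O1-C4 at the transition state of the 4-acetylphenyl member, 2.17 Å, is shorter than that bond at the transition state of the fluoro member, 2.22 Å. The other breaking bond is C4-C2, on the far side of the leaving carbon. C4-C2 at the transition state of the 4-acetylphenyl member, 2.15 Å, is longer than that bond at the transition state of the fluoro member, 1.96 Å. Inside each member, O1-C4 is further along than C4-C2 at the transition state of the 4-acetylphenyl member, and at the transition state of the fluoro member, C4-C2 is less advanced than O1-C4. As for position on the path, the transition state is late in both members.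

Charge next, at the three atoms of the breaking bonds. The charge on O1 at the transition state of the 4-acetylphenyl member, -0.41 e, and that at the transition state of the fluoro member, -0.41 e, are about the same. The charge on C4 at the transition state of the fluoro member, 0.33 e, is more positive than that at the transition state of the 4-acetylphenyl member, 0.26 e, and the charge on C2 at the transition state of the 4-acetylphenyl member, 0.43 e, is more positive than that at the transition state of the fluoro member, 0.40 e.

At the end of the step, with carbon monoxide gone, the reaction energy in electronic energy between the separate, relaxed molecules of the two sides at ωB97M-V/def2-TZVP//B3LYP-D3(BJ)/def2-SVP in the gas phase for the 4-acetylphenyl member, 20.1 kcal/mol, is higher than that for the fluoro member, 2.3 kcal/mol. For a second reading of the two barriers, the barrier in electronic energy above the reactant at its lowest located minimum at B3LYP-D3(BJ)/def2-SVP in the gas phase for the fluoro member, 17.0 kcal/mol, is lower than that for the 4-acetylphenyl member, 35.0 kcal/mol.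

Do the barrier and a bond length at the transition state go together in this pair?

In this pair the lower barrier in electronic energy above the reactant at its lowest located minimum at ωB97M-V/def2-TZVP//B3LYP-D3(BJ)/def2-SVP in the gas phase goes with the shorter C4-C2 distance at the transition state.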